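In the reactant `C/[CH:4]=[C:3](\O)[NH:1][CH:7]=O`, N1 carries one hydrogen and links two carbon atoms: C3, which bears a hydroxyl group and is doubly bonded to C4, and C7, the carbon of a formyl group. C4 holds one hydrogen and a methyl group. In the product `[H]/[N:1]=[C:3](\O)[CH:4](C)[CH:7]=O` the formyl group stands on C4, and N1 keeps its hydrogen. The drawn structures thus fix what has to happen. The bond N1-C7 breaks and the bond C7-C4 forms, so the formyl group moves from nitrogen to carbon across C3. In the same step N1-C3 rises to a double bond, and C3-C4 drops to a single bond. At the saddle point the reacting atoms N1, C3, C4 and C7 form a ring of four atoms. The geometries of the saddle point and of the minima on both sides were optimised at B3LYP-D3(BJ)/def2-SVP in the gas phase; each other level enters as a single point on these geometries. How high is the climb to this four-membered arrangement, and by how much does the number move when the level changes? A convention comes before any energy: barriers are counted from the minimum at the reactant end of the path; unless something else is named they are given in electronic energy, in the gas phase, at B3LYP-D3(BJ)/def2-SVP. For the geometry's own level the calculation gives a barrier of 47.4 kcal/mol in electronic energy above the minimum at the reactant end of the path at B3LYP-D3(BJ)/def2-SVP in the gas phase. The end of the path is the next question, and here the calculation gives a reaction energy of 5.9 kcal/mol in electronic energy between the minima at the two ends of the path at B3LYP-D3(BJ)/def2-SVP in the gas phase. Now the second functional, with its triple-zeta basis set. The calculation gives a barrier of 48.5 kcal/mol in electronic energy above the minimum at the reactant end of the path at M06-2X/def2-TZVP//B3LYP-D3(BJ)/def2-SVP in the gas phase. As for the shift, going from B3LYP-D3(BJ)/def2-SVP to M06-2X/def2-TZVP//B3LYP-D3(BJ)/def2-SVP, in electronic energy in the gas phase, raises the barrier, counted from the minimum at the reactant end of the path, by 1.1 kcal/mol. For the two ends of the path the same functional yields a reaction energy of 4.1 kcal/mol in electronic energy between the minima at the two ends of the path at M06-2X/def2-TZVP//B3LYP-D3(BJ)/def2-SVP in the gas phase. The third functional uses the same triple-zeta basis set, and the calculation gives a barrier of 47.0 kcal/mol in electronic energy above the minimum at the reactant end of the path at ωB97M-V/def2-TZVP//B3LYP-D3(BJ)/def2-SVP in the gas phase. As for the shift, going from B3LYP-D3(BJ)/def2-SVP to ωB97M-V/def2-TZVP//B3LYP-D3(BJ)/def2-SVP, in electronic energy in the gas phase, moves the barrier, counted from the minimum at the reactant end of the path, by 0.4 kcal/mol, which counts as about the same. Between the end points this functional yields a reaction energy of 2.4 kcal/mol in electronic energy between the minima at the two ends of the path at ωB97M-V/def2-TZVP//B3LYP-D3(BJ)/def2-SVP in the gas phase.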